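Let us start at the board with `CC[C:3]1=[CH:4][CH:7]=[CH:9]C1.c1coc([CH:1]=[O:5])n1>>CC[C@@:3]12C[C@@H:9]([CH:7]=[CH:4]1)[O:5][C@H:1]2c1ncco1`. Two bonds have to be made, C3-C1 and C9-O5, and as drawn none has to be broken outright. The diene `CC[C:3]1=[CH:4][CH:7]=[CH:9]C1` brings C3 and C9, and the aldehyde `[O:5]=[CH:1]c1ncco1` brings C1 and O5. Around them the drawing rearranges: C1-O5 drops to a single bond, C3-C4 and C7-C9 drop to single bonds, and C4-C7 rises to a double bond. Reading round the product, we find a new ring of six atoms: C3, C4, C7, C9, O5, C1.

Now the one change. We take the ethyl group off C3 and put a methoxy group there, which gives the diene `CO[C:3]1=[CH:4][CH:7]=[CH:9]C1`, and we keep the aldehyde. Let us call the two reactions the ethyl member and the methoxy member. C3 gains a bond in this step. The varied group therefore sits directly on a reacting atom, and C9, the diene atom of the other new bond, stands at the opposite end of the diene.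

What does this do to the barrier? What happens at C3 itself, and at C1 across the forming bond? Does anything shift at C9 and O5? And where does each reaction end?

Let us fix our energies: unless something else is named, an energy here is an electronic energy at ωB97M-V/def2-TZVP on geometries from B3LYP-D3(BJ)/def2-SVP in the gas phase and a barrier is counted from the separated molecules. The calculation then tells us that from the ethyl member to the methoxy member the barrier in electronic energy above the separated molecules at ωB97M-V/def2-TZVP//B3LYP-D3(BJ)/def2-SVP in the gas phase goes up by 3.1 kcal/mol, from 15.4 kcal/mol to 18.5 kcal/mol. We also look at the method behind the geometries, where the barrier in electronic energy above the separated molecules at B3LYP-D3(BJ)/def2-SVP in the gas phase for the ethyl member, 12.7 kcal/mol, is lower than that for the methoxy member, 15.0 kcal/mol.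

Now the transition states, one member beside the other. For what comes next, charges are IAO charges and bond orders are Wiberg bond orders in the IAO basis, at B3LYP-D3(BJ)/def2-SVP. The group stands on C3. The bond to ask about next is C3-C1, and we look at its two ends. At the C3 end, the charge on C3 at the transition state of the ethyl member, 0.03 e, is more negative than that at the transition state of the methoxy member, 0.21 e. At the C1 end, the charge on C1 at the transition state of the methoxy member, 0.06 e, is more negative than that at the transition state of the ethyl member, 0.10 e.

Then we turn to C9-O5 and to how the two new bonds share the work. Here the two members are about the same in the mean share of their change in bond order that the two forming bonds have made, the charge on C9, the charge on O5 and the synchronicity, all at the transition state. On the position along the path, the transition state is central in both members. At the product end, the reaction energy in electronic energy between the separate, relaxed molecules of the two sides at ωB97M-V/def2-TZVP//B3LYP-D3(BJ)/def2-SVP in the gas phase for the methoxy member, -8.0 kcal/mol, is higher than that for the ethyl member, -13.4 kcal/mol.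

Back at the transition state, which of these charges goes with the barrier in this pair?

In this pair the lower barrier in electronic energy above the separated molecules at ωB97M-V/def2-TZVP//B3LYP-D3(BJ)/def2-SVP in the gas phase goes with the more positive charge on C1 at the transition state.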